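Question: what does replacing one methyl group on the amine nitrogen by a hydroxy group do to the barrier and to the transition state of this fragmentation?

The methyl member is `C/[C:3]([C:5]#N)=[CH:4]/[N:1](C)C`, and the whole step is `C/[C:3]([C:5]#N)=[CH:4]/[N:1](C)C>>C[N:1](C)[C:5]#N.C[C:3]#[CH:4]`. N1 is bonded to the alkene carbon C4 and carries two methyl groups. C4 is double-bonded to C3, and C3 carries a methyl group and the cyano carbon C5. Between reactant and products N1-C5 forms, C3-C5 breaks and N1-C4 breaks, and the drawn double bond of C3 and C4 is a triple bond in the propyne product `C#CC`. The reacting atoms form a ring of four atoms at the transition state. The hydroxy member, `C/[C:3]([C:5]#N)=[CH:4]/[N:1](C)O`, has a hydroxy group where one methyl group stood on N1. The changed group sits directly on a reacting atom, one that takes part in both a forming and a breaking bond.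

The forecaster reasoned that the dimethylamino nitrogen would feed strongly into the double bond and would stabilise the reactant of the methyl member. It reasoned that the oxygen would pull on the nitrogen and would leave the hydroxy reactant with a weaker stabilisation of that kind. The forecaster argued that the lone pairs on the neighbouring oxygen would make the nitrogen a stronger nucleophile toward the cyano carbon and could support positive character on the nitrogen. The forecaster thought that the hydroxy hydrogen might lean toward the cyano nitrogen and add some stabilisation at the saddle point. The forecaster therefore expected the hydroxy member to have the lower barrier, by a clear margin.

For what follows, energies are given in electronic energy at B3LYP-D3/TZVP in the gas phase, unless something else is named, and a barrier is counted from the reactant as the data set optimised it on its own. The energies are the RGD1 data set's own, at B3LYP-D3/TZVP; the set assigned each saddle point to its reaction with a trained classifier and reports no path followed from any of them at a DFT level; bond orders and charges are ours, at B3LYP-D3(BJ)/def2-SVP on the data set's geometries. On which member stands where: the blind forecast that the hydroxy member would have the lower barrier holds: the barrier in electronic energy at B3LYP-D3/TZVP in the gas phase (above the reactant as the data set optimised it on its own) for the methyl member, 93.0 kcal/mol, is higher than that for the hydroxy member, 90.7 kcal/mol. From one member to the other, the barrier in electronic energy at B3LYP-D3/TZVP in the gas phase (above the reactant as the data set optimised it on its own) of the hydroxy member lies 2.3 kcal/mol below that of the methyl member. As to the size of that difference, the blind forecast of 3.0 kcal/mol for the gap by which the hydroxy member would lie below the other, both barriers taken in electronic energy at B3LYP-D3/TZVP in the gas phase (above the reactant as the data set optimised it on its own), came out 0.7 kcal/mol too large, which counts as a hit.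

Now the transition states; by bond order is meant the Wiberg bond order in the IAO basis, at B3LYP-D3(BJ)/def2-SVP on the data set's geometries. The changed group stands on N1. The two bonds of N1 are the ones to ask about at once. In the calculation N1-C5 and N1-C4 are about equally far along at the transition state of the methyl member, and at the transition state of the hydroxy member, N1-C5 and N1-C4 are about equally far along. The remaining bond, C3-C5, has no atom that bears the changed group. Here at the transition state of the methyl member, N1-C5 is further along than C3-C5, and at the transition state of the hydroxy member, N1-C5 is further along than C3-C5. Set against the breaking bond of N1, at the transition state of the methyl member, C3-C5 is less advanced than N1-C4, and N1-C4 is further along than C3-C5 at the transition state of the hydroxy member. On the position of the saddle point, the transition state is late in both members. Side by side, the two members are about the same in the mean share of their change in bond order that the three forming and breaking bonds have made, the share of its change in bond order that N1-C5 has made, the share of its change in bond order that C3-C5 has made, the share of its change in bond order that N1-C4 has made and the synchronicity, all at the transition state. For the two product sides, the reaction energy in electronic energy at B3LYP-D3/TZVP in the gas phase (between the molecules of the two sides, each as the data set optimised it on its own) for the methyl member, 44.1 kcal/mol, is lower than that for the hydroxy member, 47.7 kcal/mol.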